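The ring of `C[C:1]1=[CH:9][CH2:2][C@H:5]1C` has four atoms: C1, C9, C2 and C5. A methyl group sits on C1, the doubly bonded carbon, and C9 is its doubly bonded partner with one hydrogen. C2 is the methylene between C9 and C5. A second methyl group sits on C5, the saturated ring carbon next to C1, and C5 also bears one hydrogen. The other starting structure, `C[C:1]1=[CH:9][CH2:2][C@@H:5]1C`, differs in the configuration drawn at C5, and the two are mirror images. The hand drawn is arbitrary, as either enantiomer can take either of the two paths below.

What changes when the ring opens? C2-C5 breaks. C2-C9 rises to a double bond, C1-C5 rises to a double bond, and C9-C1 drops to a single bond. Both paths share this list of bonds and go by the names of their products. The Z-alkene path runs `C[C:1]1=[CH:9][CH2:2][C@H:5]1C>>C/[C:1]([CH:9]=[CH2:2])=[CH:5]/C` and gives `C=C/C(C)=C\C`. The E-alkene path runs `C[C:1]1=[CH:9][CH2:2][C@@H:5]1C>>C/[C:1]([CH:9]=[CH2:2])=[CH:5]\C` and gives `[CH2:2]=[CH:9]/[C:1](C)=[CH:5]/C`. Each product keeps both methyl groups, one on C1 and one on C5, and each carries a vinyl group on C1.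

What can the structures alone say about the two barriers? The forecaster reasoned that both ring ends would turn in the same sense. It reasoned that the methyl on C5 would swing outward on the way to the E-alkene and inward on the way to the Z-alkene. The forecaster argued that an inward methyl would pass close to the other ring end and interfere with the developing pi system. The forecaster mistakenly thought that inward turning would also bring that methyl toward the methyl on C1, though it is outward turning that brings the two methyl groups together. On that premise, the forecaster expected that both effects would act in one direction and that the E-alkene path would have the lower barrier. The forecaster judged that the gap would combine the two contributions.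

Energies are given in electronic energy at ωB97M-V/def2-TZVP//B3LYP-D3(BJ)/def2-SVP in the gas phase, unless something else is named, and a barrier is counted from the reactant at its lowest located minimum. As for the two paths, the blind forecast that the E-alkene path would have the lower barrier holds: the barrier in electronic energy above the reactant at its lowest located minimum at ωB97M-V/def2-TZVP//B3LYP-D3(BJ)/def2-SVP in the gas phase on the E-alkene path, 37.1 kcal/mol, is lower than that on the Z-alkene path, 43.4 kcal/mol. The blind forecast of 6.0 kcal/mol for the gap by which the E-alkene path would lie below the other, both barriers taken in electronic energy above the reactant at its lowest located minimum at ωB97M-V/def2-TZVP//B3LYP-D3(BJ)/def2-SVP in the gas phase, came out 0.3 kcal/mol too small, which counts as a hit.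

How do the two barriers stand next to each other? The E-alkene path is favoured over the Z-alkene path, of the paths computed, and the barrier in electronic energy above the reactant at its lowest located minimum at ωB97M-V/def2-TZVP//B3LYP-D3(BJ)/def2-SVP in the gas phase of the Z-alkene path lies 6.3 kcal/mol above that of the E-alkene path.

What do the two saddle points look like? The natural place to look is the ring bond that opens. In the optimised structures, C2-C5 at the Z-alkene transition state, 2.20 Å, is longer than that bond at the E-alkene transition state, 2.16 Å. Along the reaction coordinate, the transition state is central in both paths.

The two carbons of that opening bond also carry charges at each saddle point. The bond orders are of Wiberg's kind, in the IAO basis and the charges are IAO charges, at B3LYP-D3(BJ)/def2-SVP. Set against each other, the two paths are about the same in the charge on C2 and the charge on C5, all at the transition state.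

What of the two products? The ring is gone in both, and they differ in the arrangement around C1 and C5. The reaction energy in electronic energy between the separate, relaxed molecules of the two sides at ωB97M-V/def2-TZVP//B3LYP-D3(BJ)/def2-SVP in the gas phase on the E-alkene path, -7.0 kcal/mol, and that on the Z-alkene path, -6.4 kcal/mol, are about the same.

One more view of the barriers comes from the level that supplied the geometries. The barrier in electronic energy above the reactant at its lowest located minimum at B3LYP-D3(BJ)/def2-SVP in the gas phase on the E-alkene path, 34.8 kcal/mol, is lower than that on the Z-alkene path, 40.7 kcal/mol.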